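`C[Se@@:9]([CH2:1][C:3](c1ccccc1F)=[CH2:5])=[O:6]`

Start with the reactant. The selenium atom Se9 carries three groups: a methyl group, the oxygen O6 and the methylene carbon C1. C1 is bonded to C3, and C3 holds a phenyl ring with a fluorine on the carbon next to the point of attachment. C3 is also joined by a double bond to the terminal methylene carbon C5. Along the chain from Se9 come C1, then C3, then C5.

The step as drawn is `C[Se@@:9]([CH2:1][C:3](c1ccccc1F)=[CH2:5])=[O:6]>>C[Se:9][O:6][CH2:5][C:3](c1ccccc1F)=[CH2:1]`. The step drawn here, read from left to right, is a [2,3]-sigmatropic rearrangement of an allylic sulfoxide or selenoxide (the Mislow-Evans type).

On the right-hand side O6 is bonded to both C5 and Se9, and Se9 keeps its methyl group. C1 is now the terminal methylene carbon of the alkene, and the fluorinated ring stays on C3. Comparing the two sides, C5-O6 forms and C1-Se9 breaks. C3-C1 rises to a double bond. C5-C3 drops to a single bond, and Se9-O6 drops to a single bond.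

At the transition state the reacting atoms form a ring of five atoms: Se9, O6, C5, C3 and C1. The path has a single stage. The drawing names the bonds; the energies and the lengths along the way have to come from the calculation. Unless something else is named, an energy here is an electronic energy at B3LYP-D3(BJ)/def2-SVP in the gas phase, and a barrier is counted from the minimum at the reactant end of the path. By bond order is meant the Wiberg bond order in the IAO basis.

On the way up, the atoms to watch are C5 and O6, and C1 and Se9. In the calculation, at 26% of the stretch of the path in which the bonds change the electronic energy at B3LYP-D3(BJ)/def2-SVP in the gas phase is 5.7 kcal/mol above the minimum at the reactant end of the path, with C5-O6 at 2.46 Å (bond order 0.12), C1-Se9 at 2.20 Å (0.67).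

Where does the transition state lie along the stretch in which these bonds change? The transition state lies at 51% of the stretch of the path in which the bonds change.

How high does it stand above the reactant end? The calculation finds a barrier of 9.7 kcal/mol in electronic energy above the minimum at the reactant end of the path at B3LYP-D3(BJ)/def2-SVP in the gas phase. Beside it stands a barrier of 17.6 kcal/mol in electronic energy above the minimum at the reactant end of the path at ωB97M-V/def2-TZVP//B3LYP-D3(BJ)/def2-SVP in the gas phase.

How far have the bond changes come at the transition state? Judged by how far the bond changes have come at the transition state, 40% on average (under 40% early, over 60% late), the transition state is central; the per cent of the stretch says where it lies on the way, which is another measure.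

Which lengths and bond orders do C5-O6 and C1-Se9 have around the crest of the path? At 50% of the stretch of the path in which the bonds change the electronic energy at B3LYP-D3(BJ)/def2-SVP in the gas phase is 9.7 kcal/mol above the minimum at the reactant end of the path, with C5-O6 at 2.09 Å (bond order 0.34), C1-Se9 at 2.45 Å (0.45).

Beyond the crest, C5-O6 and C1-Se9 are the bonds to read once more. Here, at 98% of that stretch the energy is -7.8 kcal/mol, with C5-O6 at 1.45 Å (bond order 0.92), C1-Se9 at 2.93 Å (0.05).

The point at 98% of that stretch is not the path's end: its energy stands 10.1 kcal/mol above the minimum at the product end of the path. The calculation gives a reaction energy of -17.9 kcal/mol in electronic energy between the minima at the two ends of the path at B3LYP-D3(BJ)/def2-SVP in the gas phase. On the same geometries the more reliable ωB97M-V/def2-TZVP gives this step a reaction energy of -12.9 kcal/mol.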